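Begin with me at the reactant end of the path, where every bond is as drawn on the left of this scheme: `CC[C:5]#[N+:7][CH2-:8].COC(=O)C[C:3]#[CH:1]>>CC[C:5]1=[N:7][CH2:8][C:3](CC(=O)OC)=[CH:1]1`. Take the left side. In the partner that holds nitrogen, C8 is a methylene end with a formal negative charge, bonded to N7, which holds a formal positive charge. N7 is triply bonded to C5, and C5 carries an ethyl group. In the other partner, C1 is the terminal alkyne carbon with its hydrogen, and C3 carries a methylene linked to the methyl ester group.

As drawn, from left to right, this step is a 1,3-dipolar cycloaddition of a nitrile ylide to an alkyne.

Now look across to the right side. Two bonds form: C5-C1 and C8-C3. C1-C3 is drawn triple on the left and double on the right. On that side N7 and C8 carry no formal charge, and N7 is doubly bonded to C5. The product as drawn holds a five-membered ring. Walk round it and you meet C5, N7, C8, C3 and C1, with the ethyl group on C5 and the side chain with the ester on C3. You will also see that C8 is a methylene between N7 and C3, and that C1 keeps its hydrogen.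

For the walk along the path, energies are given in electronic energy at B3LYP-D3(BJ)/def2-SVP in the gas phase and a barrier is counted from the complex of the two partners, unless something else is named. Throughout, bond orders are Wiberg bond orders in the IAO basis and charges are IAO charges.

Put your eye on C5-C1 and C8-C3. What lengths and bond orders do you see on the way to the barrier? The point at 25% of the stretch of the path in which the bonds change has an electronic energy at B3LYP-D3(BJ)/def2-SVP in the gas phase of 9.9 kcal/mol above the complex of the two partners, with 2.48 Å for C5-C1 (bond order 0.18), 2.59 Å for C8-C3 (0.16). Where does the transition state lie? The transition state is reached at 28% of the stretch of the path in which the bonds change. How high is it? In the calculation, the climb comes out as a 10.0 kcal/mol barrier above the complex of the two partners, in electronic energy at B3LYP-D3(BJ)/def2-SVP in the gas phase, beside an 11.6 kcal/mol barrier above the complex of the two partners, in electronic energy at ωB97M-V/def2-TZVP//B3LYP-D3(BJ)/def2-SVP in the gas phase. And how far have the bond changes come there? Judged by how far the bond changes have come at the transition state, 18% on average (under 40% early, over 60% late), the transition state is early; the per cent of the stretch says where it lies on the way, which is another measure. The path runs in one stage.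

What do C5-C1 and C8-C3 look like on the other side of the barrier? The point at 74% of the stretch of the path in which the bonds change has an electronic energy at B3LYP-D3(BJ)/def2-SVP in the gas phase of 28.8 kcal/mol below the complex of the two partners, with 1.97 Å for C5-C1 (bond order 0.79), 1.84 Å for C8-C3 (0.83). At 74% of that stretch the path is not yet at its end: the energy there lies 61.5 kcal/mol above the minimum at the product end of the path. The calculation gives a reaction energy of -90.3 kcal/mol between the minima at the two ends of the path, in electronic energy at B3LYP-D3(BJ)/def2-SVP in the gas phase.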